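`COC(=O)[CH2:9][C:5](C)(C)[S@:6](C)=[O:2]`

Student: What happens to the bonds in this step, and what does it cost?

Tutor: When H9 crosses from C9 to O2, what is happening at the C5-S6 bond? Begin with the drawing: `COC(=O)[CH2:9][C:5](C)(C)[S@:6](C)=[O:2]>>COC(=O)[CH:9]=[C:5](C)C.C[S:6][OH:2]`. As drawn, from left to right, this step is a sulfoxide syn elimination.

Read the left side atom by atom. C9 carries the methyl ester group, H9 and a second hydrogen, and it is bonded to C5. C5 carries two methyl groups and S6. S6 carries a methyl group and is drawn with a double bond to O2. On the right, the former H9 is bonded to O2, S6 has parted from C5, S6-O2 drops to a single bond, and C9-C5 rises to a double bond. So H9-O2 forms, while H9-C9 and C5-S6 break.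

Take the hydrogen. Are its departure from C9 and its arrival on O2 one event or two? Along the path H9-C9 and H9-O2 change together, and the path runs in one stage.

What do the bonds look like at the top of the path? The optimised structure has 1.23 Å for H9-O2 and 1.39 Å for H9-C9 and 2.26 Å for C5-S6 at the transition state. For comparison, the starting molecule has H9-C9 measuring 1.11 Å at the reactant end of the path and C5-S6 measuring 1.92 Å. The new bond to hydrogen ends with H9-O2 measuring 0.97 Å at the product end of the path.

Lengths alone leave open how far each bond has travelled, so we turn to bond orders. Bond orders are Wiberg bond orders in the IAO basis and charges are IAO charges, at B3LYP-D3(BJ)/def2-SVP. How do the two bonds at hydrogen compare? H9-O2 has covered 52% of the way to its product bond order at the transition state, and H9-C9 has covered 54% of the way to its product bond order. And the bond to sulfur? C5-S6 has covered 36% of the way to its product bond order. At the transition state, C5-S6 is less advanced than H9-C9, and the bond order of C5-S6 at the transition state, 0.51, is larger than that of H9-C9, 0.42. The carbon pair that ends up doubly bonded shows a C9-C5 bond order of 1.22 at the transition state.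

Does charge move at the sulfur end as well? S6 goes from 0.99 e on S6 at the reactant end of the path to 0.69 e on S6 at the transition state. O2 goes from -0.87 e on O2 at the reactant end of the path to -0.70 e on O2 at the transition state.

Where between reactant and product does this structure lie? On average the three forming and breaking bonds stand at 48% of their change in bond order, and the saddle point is central.

Now the cost you asked about. The level is ωB97M-V/def2-TZVP//B3LYP-D3(BJ)/def2-SVP in the gas phase, the energies are given in free energy (harmonic, 1 atm) and a barrier is counted from the minimum at the reactant end of the path, unless something else is named. How high is the climb? The calculation gives a 21.2 kcal/mol barrier at ωB97M-V/def2-TZVP//B3LYP-D3(BJ)/def2-SVP in the gas phase, in free energy (harmonic, 1 atm), above the minimum at the reactant end of the path. And where does the step end? It closes with a reaction energy of 2.2 kcal/mol at ωB97M-V/def2-TZVP//B3LYP-D3(BJ)/def2-SVP in the gas phase, in free energy (harmonic, 1 atm), between the minima at the two ends of the path.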